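In the reaction `CC[C:9](C)=[N+:7]=[N-:6].C[C:3]#[C:8]c1ccco1>>CC[C@@:9]1(C)[N:7]=[N:6][C:8](c2ccco2)=[C:3]1C`, the diazo carbon C9 carries a methyl group and an ethyl group, while the terminal nitrogen N6 carries no substituent. The alkyne carbons are unlike: C3 bears a methyl group, and C8 bears a furan ring, attached through the ring carbon next to the oxygen. The step drawn here, read from left to right, is a 1,3-dipolar cycloaddition of a diazo compound to an alkyne. Two bonds form in the same step, C9-C3 and N6-C8. C9-N7 drops to a single bond, and C3-C8, drawn triple in the alkyne, is drawn double in the product. The new ring has five atoms, C9, N7, N6, C8 and C3, and C9 keeps both of its alkyl groups and ends up with four single bonds.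

Between these two ends lies a saddle point. How high is it? And what happens to that height when the kind of energy or the method changes while the structures stay the same?

Unless something else is named, an energy here is an electronic energy at ωB97M-V/def2-TZVP on geometries from B3LYP-D3(BJ)/def2-SVP in the gas phase and a barrier is counted from the separated molecules. The calculation gives a barrier that comes to 13.3 kcal/mol above the separated molecules, in electronic energy at ωB97M-V/def2-TZVP//B3LYP-D3(BJ)/def2-SVP in the gas phase. This bare electronic energy is the starting point for the other kinds of energy. Zero-point energy is the vibrational energy that a molecule retains even in its lowest vibrational state. With that term, the step has a barrier that comes to 14.4 kcal/mol above the separated molecules, in electronic energy with zero-point energy at ωB97M-V/def2-TZVP//B3LYP-D3(BJ)/def2-SVP in the gas phase. Next comes a barrier that comes to 13.8 kcal/mol above the separated molecules, in enthalpy at ωB97M-V/def2-TZVP//B3LYP-D3(BJ)/def2-SVP in the gas phase. The step then shows a barrier that comes to 28.9 kcal/mol above the separated molecules, in free energy (harmonic, 1 atm) at ωB97M-V/def2-TZVP//B3LYP-D3(BJ)/def2-SVP in the gas phase. The low modes after Grimme bring a barrier that comes to 28.9 kcal/mol above the separated molecules, in free energy (low modes after Grimme, 1 atm) at ωB97M-V/def2-TZVP//B3LYP-D3(BJ)/def2-SVP in the gas phase. Turning to the standard state, the harmonic treatment yields a barrier that comes to 27.0 kcal/mol above the separated molecules, in free energy (harmonic, 1 M) at ωB97M-V/def2-TZVP//B3LYP-D3(BJ)/def2-SVP in the gas phase. With the low modes after Grimme, the same standard state yields a barrier that comes to 27.0 kcal/mol above the separated molecules, in free energy (low modes after Grimme, 1 M) at ωB97M-V/def2-TZVP//B3LYP-D3(BJ)/def2-SVP in the gas phase.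

The method of the geometries offers the same comparison in the form of shifts. Going from electronic energy to enthalpy at B3LYP-D3(BJ)/def2-SVP in the gas phase moves the barrier, counted from the separated molecules, by 0.5 kcal/mol: the two values count as about the same. Going from electronic energy to free energy (harmonic, 1 M) at B3LYP-D3(BJ)/def2-SVP in the gas phase raises the barrier, counted from the separated molecules, by 13.7 kcal/mol.

The structures now stay fixed, and only the method that supplies the energy differs. The barrier in electronic energy above the separated molecules in the gas phase, always with the saddle point and the minima on both sides as optimised at B3LYP-D3(BJ)/def2-SVP, comes to 10.5 kcal/mol at B3LYP-D3(BJ)/def2-SVP, 18.5 kcal/mol at B3LYP/6-31G(d), 12.9 kcal/mol at M06-2X/6-311+G(d,p), 15.7 kcal/mol at ωB97X-D/def2-TZVP and 13.3 kcal/mol at ωB97M-V/def2-TZVP. Each of these values can also be read as a step away from the method of the geometries. Going from B3LYP-D3(BJ)/def2-SVP to M06-2X/6-311+G(d,p)//B3LYP-D3(BJ)/def2-SVP, in electronic energy in the gas phase, raises the barrier, counted from the separated molecules, by 2.4 kcal/mol. Likewise, going from B3LYP-D3(BJ)/def2-SVP to ωB97X-D/def2-TZVP//B3LYP-D3(BJ)/def2-SVP, in electronic energy in the gas phase, raises the barrier, counted from the separated molecules, by 5.2 kcal/mol. In the third case, going from B3LYP-D3(BJ)/def2-SVP to B3LYP/6-31G(d)//B3LYP-D3(BJ)/def2-SVP, in electronic energy in the gas phase, raises the barrier, counted from the separated molecules, by 8.0 kcal/mol.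

Where does the step lead? This step shows a -48.7 kcal/mol reaction energy between the minima at the two ends of the path, in electronic energy at B3LYP-D3(BJ)/def2-SVP in the gas phase. The same step shows a -55.6 kcal/mol reaction energy between the minima at the two ends of the path, in electronic energy at ωB97M-V/def2-TZVP//B3LYP-D3(BJ)/def2-SVP in the gas phase.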